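`CCOC(=O)[C@H:5]1[CH:1]=[N:7][CH2:4]1>>CCOC(=O)/[CH:5]=[CH:1]\[N:7]=[CH2:4]`

`CCC(=O)[C@@H:5]1[CH:1]=[N:7][CH2:4]1>>CCC(=O)/[CH:5]=[CH:1]\[N:7]=[CH2:4]`

The pair shown is made of two reactions of a single class: from left to right as drawn, a four-electron ring opening of a 1-azetine each time.

The ethoxycarbonyl member and the propanoyl member both have a four-membered ring with one nitrogen in it on the left-hand side and an open chain on the right-hand side. In each ring the atoms run C5, C1, N7, C4 and back to C5, with the double bond between C1 and N7. On the right-hand side the C5-C4 bond is gone, so the ring is open. C5-C1 rises to a double bond, N7-C4 rises to a double bond, and C1-N7 drops to a single bond. The chain now runs C4, N7, C1, C5, with a methylene end at C4. The one group that is changed sits on C5, an atom whose bonds change, on both sides of each reaction. In the ethoxycarbonyl member C5 carries an ester group, with the ethyl on the oxygen next to the carbonyl carbon. In the propanoyl member C5 carries a ketone group, with the ethyl straight on the carbonyl carbon.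

A difference of 1.0 kcal/mol or less is too close to call; above that, the lower reaction energy is the more negative or less positive one; reactants and products keep their gas-phase structures, and the solvent model is applied to these in a single-point calculation; both reaction energies are defined alike: the difference between the reactant and the product, each at its lowest located minimum, with the left-hand side subtracted; the reaction energies compared are electronic ones, from the single level B3LYP-D3(BJ)/def2-SVP.

In the gas phase, -10.1 kcal/mol is computed as the reaction energy of the ethoxycarbonyl member, -11.7 kcal/mol as that of the propanoyl member: the propanoyl member is lower in reaction energy by 1.6 kcal/mol.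

The reaction energies in a conductor-like polarizable continuum model of toluene are -9.3 kcal/mol (the ethoxycarbonyl member) and -10.8 kcal/mol (the propanoyl member), so that the propanoyl member lies 1.5 kcal/mol lower.

Run the propanoyl member's reaction forwards and the ethoxycarbonyl member's backwards, on paper: the energy of that exchange is the propanoyl member's reaction energy less the ethoxycarbonyl member's.

As the medium changes, the ethoxycarbonyl member's reaction energy shifts by +0.8 kcal/mol, the propanoyl member's by +0.9 kcal/mol; with its sign, the difference is -1.6 kcal/mol before and -1.5 kcal/mol after the change, 0.1 kcal/mol apart.

In this class, where 313 pairs of 264 reactions are counted, signs aside, the median is 0.5 kcal/mol for a reaction energy's shift and 0.2 kcal/mol for a difference's change, and 0.5 kcal/mol bounds the change in eight pairs out of ten; for the 232 pairs that can be ranked in the gas phase, the ranking in the conductor-like model of toluene is the same in 225, reversed in none and too close to call in 7; this pair is part of that count.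

Looking ahead to the next pair of this class, the difference in the gas phase serves as the estimate in the conductor-like model of toluene, to within 0.5 kcal/mol eight times out of ten; the ranking is kept in 225 of 232 ranked pairs; for a single reaction energy the median shift is 0.5 kcal/mol, two times the difference's 0.2 kcal/mol or more; whether the continuum model is right in itself, these counts do not say.

Carried over unchanged, this pair's difference would be off by 0.1 kcal/mol, within the 0.5 kcal/mol allowed; the propanoyl member stays the lower member, in the gas phase and in the conductor-like model of toluene.

How often such an estimate holds was counted on some computed cases of the class; for further cases it may hold less often.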